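Groups first: in `COC(=O)[C:1]1=[C:9](F)[C@H:3]2O[C@@H:5]1[CH:7]=[CH:2]2` the methyl ester group sits on C1 and a fluorine on C9, and these two carbons share a double bond. Beside them stand C5, bonded to C1, and C3, bonded to C9; each of those two carries one hydrogen and the bridging oxygen. C3 is also bonded to C2, and C5 to C7, while C2 and C7, with one hydrogen each, share the other double bond of the reactant. The oxygen bridge closes two five-membered rings, one running through C9 and C1, the other through C2 and C7. The whole step as drawn is `COC(=O)[C:1]1=[C:9](F)[C@H:3]2O[C@@H:5]1[CH:7]=[CH:2]2>>COC(=O)[C:1]#[C:9]F.o1[cH:3][cH:2][cH:7][cH:5]1`. The step drawn here, read from left to right, is a retro-Diels-Alder loss of an alkyne from a 7-oxanorbornadiene to a furan. The right side holds two separate molecules: the alkyne `COC(=O)[C:1]#[C:9]F`, built on C1 and C9, and the furan `[cH:7]1[cH:2][cH:3]o[cH:5]1`, whose ring is the second of those two five-membered rings. Two bonds are gone on the product side: C3-C9 breaks and C5-C1 breaks. No bond appears between atoms that were apart on the left. C1-C9 becomes the triple bond of the alkyne. C3-C2 and C7-C5 each rise to a double bond, and C2-C7 drops to a single bond. Reaction energies are differences between the separate, relaxed molecules of the two sides; one set of geometries, optimised at B3LYP-D3(BJ)/def2-SVP, serves both levels; the comparison is of electronic energies in the gas phase. For this step the calculation gives a reaction energy of 23.4 kcal/mol at B3LYP/def2-SVP and of 30.2 kcal/mol at B3LYP-D3(BJ)/def2-SVP: a shift of +6.8 kcal/mol. Within the class, over 242 counted steps, the same change of level shifts the reaction energy by +7.0 kcal/mol in the median, by +5.5 kcal/mol to +10.2 kcal/mol in eight of ten; this step, one of those counted, lies inside that span. On a further step of the class, add 7.0 kcal/mol to the value at B3LYP/def2-SVP, and the result estimates that step's reaction energy at B3LYP-D3(BJ)/def2-SVP; 3.2 kcal/mol is the margin, as far as that span reaches from the median; it is the shift's spread that the margin measures: how near either level comes to the true value is another matter. This step by the rule: 23.4 kcal/mol plus 7.0 kcal/mol comes to 30.4 kcal/mol; the calculation at B3LYP-D3(BJ)/def2-SVP has 30.2 kcal/mol; the two values lie 0.2 kcal/mol apart, inside the margin.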